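Take this reaction and read it with me: `FC(F)[C:8]#[N+:1][S-:3].CC[C:5](C=O)=[CH2:2]>>CC[C@@:5]1(C=O)[S:3][N:1]=[C:8](C(F)F)[CH2:2]1`. What sits on the reacting atoms? On the left you have a three-atom chain, C8, N1 and S3, with a formal positive charge on N1 and a formal negative charge on S3. C8 carries a difluoromethyl group, whose carbon bears two fluorines and one hydrogen. S3 is the open end of the chain and carries no further group. The second molecule is an alkene with its double bond between C2 and C5. C2 is a methylene end, with two hydrogens and no other group. And C5? It carries two groups: an ethyl group and a formyl group, and the formyl carbon sits right next to C5.

As drawn, from left to right, this step is a 1,3-dipolar cycloaddition of a nitrile sulfide to an alkene.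

What has to happen to the bonds? Look at the two ends of the chain and the two carbons of the alkene. C8 meets the methylene end, and the new bond C8-C2 forms. S3 meets the carbon with the two groups, and the new bond S3-C5 forms. Those are the two bonds that form, and this happens in the same step. C2-C5 drops to a single bond. C8-N1, drawn as a triple bond on the left, is drawn as a double bond on the right. S3 stays attached to N1, and the formal charges on these atoms are gone in the product.

Which ring do you get? Walk round it: C5, S3, N1, C8, C2 and back to C5. That makes five atoms, so the product is a five-membered ring with sulfur and nitrogen as neighbours. Now check where the groups have gone. The difluoromethyl group still sits on C8, which is now a ring carbon double-bonded to N1. C2 is now a ring methylene between C8 and C5. C5 now holds four different partners: S3, C2, the ethyl group and the formyl group. The product is drawn with one defined configuration at this carbon.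

How far have the two forming bonds come at the saddle point of this step?

How far a bond has come means the share that it has made of its change in Wiberg bond order between the path's two ends; energies are electronic, at B3LYP-D3(BJ)/def2-SVP, in the gas phase, counted from the complex of the two partners. 8.5 kcal/mol up to the saddle point, -39.4 kcal/mol from end to end of the path. At the saddle point C8-C2 measures 2.26 Å (bond order 0.25) and S3-C5 measures 3.02 Å (bond order 0.13). The 410 steps of its class, computed alike, have a median of 27% for how far the two forming bonds have come at the saddle point, and eight of ten lie between 22% and 32%; here it is 20% on the mean: this step lies under the lower end of that span. Of these steps the half with a reaction energy of -33.6 kcal/mol or under has its saddle points at a median of 26%, the other half at 29%: in this class the bonds have come less far at the saddle points of the more downhill steps; this step is of the more downhill half. Three classes computed alike, in the order of their median reaction energies, each with that median and with the median of how far the bonds have come at its saddle points: this step's own class, 410 steps: -33.6 kcal/mol, 27%; 53 steps of the kind a [2+2] cycloaddition of a ketene with an alkene to a cyclobutanone: -28.4 kcal/mol, 41%; 32 steps of the kind a [2+2] cycloreversion of a cyclobutanone to a ketene and an alkene: +22.7 kcal/mol, 52%. A next step of this step's class has 5 points to allow for around the class's median: eight of ten or more of its steps keep within that; less far the more downhill that next step is. This step's reaction energy is better taken from ωB97M-V/def2-TZVP, which on the same geometries gives -50.4 kcal/mol. At ωB97M-V/def2-TZVP the median reaction energy for this step's class would be about -44 kcal/mol in place of -33.6 kcal/mol.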